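Student: Can you walk me through this step? `[n:2]1[c:6](C)[n:1][n:3][c:8](-c2ccc(C(=O)Nc3n(c(cn3)-c3ccc(Cl)cc3)C3CC3)cc2)[n:7]1.[CH:9]1=[CH:10]CC1>>[N:7]1[C@@:8]2(c3ccc(C(Nc4ncc(-c5ccc(Cl)cc5)n4C4CC4)=O)cc3)[C@H:9]3CC[C@H:10]3[C@:6]([N:1]=[N:3]2)([N:2]=1)C`

Tutor: Are the two new carbon-carbon bonds equally long at the saddle point? Read left to right, the step is a cycloaddition of an alkene to a tetrazine, as far as the bicycle that still holds nitrogen. Read the drawing for what has to change. In the substrate, a six-membered ring holds C6, N2, N7, C8, N3 and N1. C6 carries a methyl group, and C8 carries an aryl ring that is linked on to an amide. In the cyclobutene, C9 and C10 are the two alkene carbons, each bearing one hydrogen. Two bonds form, C8-C9 and C6-C10. C9-C10 drops to a single bond, and N2-N7 and N3-N1 each rise to a double bond. The two reacting carbons of the ring bear unlike groups. What does that mean for the two new bonds at the saddle point? How far has each ring bond changed there, which partner gives up charge, and what is the barrier? The neural network potential OrbMol v2 gave the energies and coordinates. The potential imitates ωB97M-V/def2-TZVPD. Geometries and energies both carry a correction from a small network taught on related steps at the potential's target DFT level.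

Take the lengths. C8-C9 at the saddle, 2.19 Å, is longer than C6-C10, 2.12 Å. Set beside these, the new bonds have C8-C9 of length 1.55 Å at the path's end and a C6-C10 distance of 1.54 Å at the product end of the path.

Now, how far have the bonds changed? For this question, note that bond orders (Wiberg) and charges stem from GFN2-xTB. The two new bonds appear as C8-C9 with a bond order of 0.27 at the transition state and C6-C10 with a bond order of 0.31. The alkene bond of the cyclobutene shows C9-C10 with a bond order of 1.53. At C8, the ring has N7-C8 with a bond order of 1.24 and C8-N3 with a bond order of 1.23. At C6, it has C6-N2 with a bond order of 1.24 and C6-N1 with a bond order of 1.23. The two nitrogen pairs show N2-N7 with a bond order of 1.53 and N3-N1 with a bond order of 1.54.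

Which partner gives up charge? The cyclobutene has given up electron density at the saddle point, and the substrate has taken up electron density at the saddle point.

That leaves the energies. Throughout, gas-phase electronic energy is meant, measured from the separated molecules. The step has an 8.2 kcal/mol barrier. Where does it end? The calculation places it at a -29.6 kcal/mol reaction energy, between the isolated, relaxed molecules of both sides. The barrier belongs to a single initial conformer.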